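How high is the barrier of the step below, and what do its forming and breaking bonds look like at the saddle point? The reaction as drawn is `COc1cccc([C@](C)(/C=C/C2=C(C)CCCC2(C)C)[OH:7])c1.Cn1cc[n+:3]([C:5](C)=O)c1.CC(C)C(=O)[O-:2]>>COc1cccc([C@](C)(/C=C/C2=C(C)CCCC2(C)C)[O:7][C:5](C)=O)c1.CC(C)C(=O)[OH:2].Cn1cc[n:3]c1`. As drawn, the step is an acyl transfer from an acyl imidazolium ion to an alcohol, with a carboxylate taking the proton.

In the substrate, O7 carries H7 and stands on a carbon that holds no hydrogen. The groups on that carbon are a methyl group, a methoxyphenyl ring and an alkene chain, and the chain bears a six-membered ring with three methyl groups. In the acetyl methylimidazolium, C5 is the carbonyl carbon of the acetyl group, bonded to N3, and N3 bears the formal positive charge as drawn. In the isobutyrate, O2 bears the formal negative charge. Between the two drawn sides, O7-C5 forms and H7-O2 forms, while C5-N3 breaks and O7-H7 breaks. In the products O7 carries the acetyl group, O2 carries the former H7, and the ring with N3 is neutral.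

Which atom is H7 closer to at the transition state, O7 or O2? How long are the bonds at C5 there? For the breaking bonds, the calculation places C5-N3 at 1.45 Å at the reactant end of the path and O7-H7 at 1.00 Å at the reactant end. Next comes 1.92 Å for O7-C5 and 1.07 Å for H7-O2 and 1.52 Å for C5-N3 and 1.42 Å for O7-H7 in the transition structure. For the forming bonds, the optimised structures then have an O7-C5 length of 1.33 Å at the product end and H7-O2 at 0.99 Å in the path's last minimum.

As for how far each bond has changed, GFN2-xTB provided the bond orders, of Wiberg's kind. The forming bonds carry a bond order of 0.38 for O7-C5 in the transition state and a bond order of 0.62 for H7-O2. The breaking bonds carry a bond order of 0.81 for C5-N3 and a bond order of 0.21 for O7-H7.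

What is the barrier, and where does the step finish? The neural network potential OrbMol v2 produced both energies and geometries. The potential aims to copy ωB97M-V with def2-TZVPD. Electronic energies were corrected by a small network taught on similar steps at the potential's target DFT level. On the energy side, barriers count from the reactant-side minimum, in gas-phase electronic energy; at the start of the path the molecules lie together as one complex. The computation finds a 12.6 kcal/mol barrier for this step. The step as a whole comes out with a reaction energy of -17.3 kcal/mol, from the first minimum to the last, the products staying together as one complex. The barrier starts from a single arrangement and conformer of the partners, and a lower one is not ruled out. Zero-point energy is missing from the electronic energies, while a hydrogen moves in this step. Not drawn is a hydrogen bond at the end, from the former H7 to a carbonyl oxygen. The path ends with the imidazole off the carbon, and a shallow adduct in between cannot be ruled out at the reference level.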